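The bonds to be made and broken carry their atom labels in `C[Si](C)(C)[N:7]=[N+:4]=[N-:5].CC(=O)N[CH:9]=[CH2:2]>>CC(=O)N[C@H:9]1[N:5]=[N:4][N:7]([Si](C)(C)C)[CH2:2]1`. As drawn, from left to right, this step is a 1,3-dipolar cycloaddition of an azide to an alkene. On the left stand two molecules. One is trimethylsilyl azide, a chain of three nitrogens, N7, N4 and N5, drawn with a formal plus on the middle atom N4 and a formal minus on the end atom N5. The silyl group sits on the other end of that chain, N7. The second molecule is vinyl acetamide, whose carbon-carbon double bond runs from C2, a bare methylene end, to C9, the carbon that carries the amide nitrogen. On the right stands one molecule, with a ring of five atoms: three nitrogens and two carbons. Two bonds are new on this side. N7-C2 forms between the silyl-bearing nitrogen and the methylene end. N5-C9 forms between the uncapped end of the azide chain and the amide-bearing carbon. C2-C9 drops to a single bond, and N7-N4 drops to a single bond too. No bond is gone outright. The formal charges drawn on N4 and N5 are absent from the product. C9 is drawn as a stereocentre in the product, with one configuration given. A single level serves throughout, B3LYP-D3(BJ)/def2-SVP in the gas phase, for geometries and harmonic frequencies too; the class is one in which two molecules become one; a reaction energy here is the product side's energy less the reactant side's, taken between the separate, relaxed molecules of the two sides. This step has an electronic reaction energy of -19.2 kcal/mol; with zero-point energy it stands at -14.9 kcal/mol: a correction of +4.3 kcal/mol. The correction is a change in zero-point energy, the energy that every vibration keeps even at absolute zero: one molecule made from two has more vibrations than the two had together. Over all 22,029 computed steps in which two molecules become one, whatever their class, none larger than 28 non-hydrogen atoms, the corrections centre on a median of +4.5 kcal/mol, with four in five between +3.4 kcal/mol and +5.6 kcal/mol; so a step of no known class is estimated by its electronic reaction energy plus 4.5 kcal/mol, with 1.1 kcal/mol as the margin. That margin comes from the classes counted, most of them cycloadditions, and holds less often outside them. In this class by itself 636 steps are counted: a median correction of +4.0 kcal/mol, with four in five from +3.6 kcal/mol to +4.5 kcal/mol; the step told here stands inside that range. The finer rule puts the reaction energy with zero-point energy of a further step of the class at its electronic reaction energy plus 4.0 kcal/mol, margin 0.5 kcal/mol, as far as that range reaches from the median; such a margin covers the correction alone and says nothing of how accurate either reaction energy is. For this step the coarser estimate is -14.7 kcal/mol, the computed value -14.9 kcal/mol: 0.2 kcal/mol away, inside the coarser rule's margin of 1.1 kcal/mol. By the class's rule the estimate is -19.2 kcal/mol plus 4.0 kcal/mol, or -15.2 kcal/mol: a gap of 0.3 kcal/mol to the computed -14.9 kcal/mol, inside that rule's margin of 0.5 kcal/mol; on this step the rule by the count of molecules is the closer of the two.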